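Two bonds are at stake in `Fc1cccc([N+:7](=[CH2:3])[CH-:1]/[CH:2]=[CH:5]\[CH3:8])c1>>Fc1cccc([N:7]([CH3:3])/[CH:1]=[CH:2]\[CH:5]=[CH2:8])c1`: H8-C8 must break and H8-C3 must form. As drawn, from left to right, this step is a [1,6] shift of hydrogen from a methyl group, cis to the dipole on the far carbon of the vinyl group, to the methylene end of a vinyl azomethine ylide, giving an N-methyl-1-aminodiene.

Read the left side plainly. C3 is the methylene carbon double-bonded to N7, which carries the positive charge; C1 carries the negative charge; and C8 is the methyl carbon at the far end of the chain C1, C2, C5, C8. On the right, C3 is a methyl group on N7, and C1, C2, C5 and C8 make up the diene. The fluorinated ring is drawn the same on both sides. To get from one drawing to the other, C8-C5 rises to a double bond, C5-C2 drops to a single bond, C2-C1 rises to a double bond and N7-C3 drops to a single bond.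

How high is the pass that the hydrogen has to cross? When one saddle point is quoted with several barriers, which number is which? And where does the step end?

Start with the convention: the level is ωB97M-V/def2-TZVP//B3LYP-D3(BJ)/def2-SVP in the gas phase, the energies are given in electronic energy and a barrier is counted from the reactant at its lowest located minimum, unless something else is named. For this hydrogen shift, the calculation finds a barrier that comes to 7.2 kcal/mol in electronic energy above the reactant at its lowest located minimum at ωB97M-V/def2-TZVP//B3LYP-D3(BJ)/def2-SVP in the gas phase.

Now bring in the vibrations, beginning with zero-point energy. The saddle point then stands at a barrier that comes to 5.8 kcal/mol in electronic energy with zero-point energy above the reactant at its lowest located minimum at ωB97M-V/def2-TZVP//B3LYP-D3(BJ)/def2-SVP in the gas phase. Seen another way, at B3LYP-D3(BJ)/def2-SVP in the gas phase, electronic energy with zero-point energy in place of electronic energy lowers the barrier, counted from the reactant at its lowest located minimum, by 1.4 kcal/mol.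

Enthalpy comes next, and the step has a barrier that comes to 4.9 kcal/mol in enthalpy above the reactant at its lowest located minimum at ωB97M-V/def2-TZVP//B3LYP-D3(BJ)/def2-SVP in the gas phase. The matching shift is a clause of its own: at B3LYP-D3(BJ)/def2-SVP in the gas phase, enthalpy in place of electronic energy lowers the barrier, counted from the reactant at its lowest located minimum, by 2.3 kcal/mol.

The next quantity is the one tied to the rate of a step: the cost of reaching the saddle point at a given temperature, with heat and disorder both counted.

With the harmonic treatment, the step has a barrier that comes to 7.4 kcal/mol in free energy (harmonic, 1 atm) above the reactant at its lowest located minimum at ωB97M-V/def2-TZVP//B3LYP-D3(BJ)/def2-SVP in the gas phase. Beside the bare electronic number, at B3LYP-D3(BJ)/def2-SVP in the gas phase, free energy (harmonic, 1 atm) in place of electronic energy moves the barrier, counted from the reactant at its lowest located minimum, by 0.2 kcal/mol: the two values count as about the same.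

Handling the low modes after Grimme, the calculation arrives at a barrier that comes to 7.0 kcal/mol in free energy (low modes after Grimme, 1 atm) above the reactant at its lowest located minimum at ωB97M-V/def2-TZVP//B3LYP-D3(BJ)/def2-SVP in the gas phase.

The standard state is the remaining choice. The harmonic treatment with the molar standard state brings a barrier that comes to 7.4 kcal/mol in free energy (harmonic, 1 M) above the reactant at its lowest located minimum at ωB97M-V/def2-TZVP//B3LYP-D3(BJ)/def2-SVP in the gas phase. Low modes after Grimme with the molar standard state bring a barrier that comes to 7.0 kcal/mol in free energy (low modes after Grimme, 1 M) above the reactant at its lowest located minimum at ωB97M-V/def2-TZVP//B3LYP-D3(BJ)/def2-SVP in the gas phase.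

That leaves the end of the path.

The step has a -26.8 kcal/mol reaction energy in electronic energy between the minima at the two ends of the path at B3LYP-D3(BJ)/def2-SVP in the gas phase.

The step shows a -30.9 kcal/mol reaction energy in electronic energy between the minima at the two ends of the path at ωB97M-V/def2-TZVP//B3LYP-D3(BJ)/def2-SVP in the gas phase.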